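We begin with the drawn structures, and here is the whole step as it stands on the board: `N1c2c(cccc2)[C@](O)(C[CH:8]=[CH2:5])/C1=C1\c2cc(ccc2NC1=O)S(=O)(N(C)C)=O.[N+:3]([O-:6])#[C:9]C1CCCCC1>>CN(C)S(c1ccc2NC(/C(=C3/[C@](c4ccccc4N3)(C[C@@H:8]3[O:6][N:3]=[C:9](C4CCCCC4)[CH2:5]3)O)c2c1)=O)(=O)=O`. On the left we have two molecules, the substrate and the cyclohexyl nitrile oxide. The substrate is large, but let us look at one corner of it. A ring carbon carries a hydroxyl group and a methylene, and that methylene carries a double bond between C8 and C5, with C5 as the terminal methylene end. The rest of the substrate, two ring systems joined by a carbon-carbon double bond, is drawn the same on both sides of the arrow. In the cyclohexyl nitrile oxide, C9 bears the cyclohexyl ring and is triply bonded to N3, and N3 carries O6. The drawing gives N3 a formal positive charge and O6 a formal negative one. On the right, C5 is bonded to C9 and C8 is bonded to O6, and a ring closes through C8, C5, C9, N3 and O6. So C5-C9 and C8-O6 form, C5-C8 turns into a single bond, and C9-N3 turns into a double bond.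

This is a cycloaddition of a nitrile oxide to a terminal alkene.

Suppose we knew only this much. The forecaster was shown the drawings, the changing bonds, the method and the questions, but no number. The forecaster reasoned that C5-C9 should be the tighter of the two new contacts at the saddle point. The forecaster expected better orbital overlap with the dipole carbon at the unsubstituted terminus. The forecaster expected C8-O6 to be the longer contact, because of the alkyl substituent on C8 and because a bent dipole should have a longer reach at oxygen. For the barrier the forecaster reasoned from the intrinsic value of simple nitrile oxides with ethylene-like alkenes. The forecaster pictured the nitrile oxide oxygen held by the hydroxyl group or the ring N-H hydrogens of the substrate. It reasoned that some of this binding would have to be given up to reach the alkene on its flexible arm, so that the barrier should come out above the intrinsic value.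

Now we turn to the calculation. A neural network potential named OrbMol v2 supplied structures and energies. The potential approximates ωB97M-V with def2-TZVPD. A small network taught on related steps at the potential's target DFT level corrected both geometries and energies. For everything that comes next, the measure is gas-phase electronic energy, from the two partners' complex.

We look at the saddle point, and at the two new bonds before anything else. On the carbon side it shows C5-C9 at 2.20 Å at the saddle, and the guess of 2.24 Å for C5-C9 lay 0.04 Å too long. On the oxygen side we find a C8-O6 separation of 2.23 Å in the transition structure, and the guess of 2.43 Å for C8-O6 was 0.20 Å too long. For scale, we write beside them C5-C9 at 1.51 Å at the product end and C8-O6 at 1.45 Å in the path's last minimum.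

How far has the bonding changed at the saddle point? The charges and the Wiberg bond orders stem from GFN2-xTB. For the two new bonds we read a C5-C9 bond order of 0.27 in the transition structure and a C8-O6 bond order of 0.20. In the alkene and in the dipole we read a C5-C8 bond order of 1.69, a C9-N3 bond order of 2.11 and an N3-O6 bond order of 1.36.

What about charge between the two molecules? Here the substrate has given up electron density at the saddle point, and the cyclohexyl nitrile oxide has taken up electron density at the saddle point.

That leaves the energies. For the step as a whole we write down an energy change of -42.0 kcal/mol from start to end of the path. For the climb to the saddle point we have a barrier that comes to 20.1 kcal/mol, and the blind guess of 17.0 kcal/mol for the barrier came out 3.1 kcal/mol too low. The barrier counts from a single conformer and arrangement of the partners, and a lower one may exist.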